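`C[C:3]#[N+:7][N-:6]/[C:9](C)=[N:4]/c1cc(F)cc(F)c1`

The bonds to make and break are read off the labels C3, N7, N6, C9 and N4 in `C[C:3]#[N+:7][N-:6]/[C:9](C)=[N:4]/c1cc(F)cc(F)c1>>C[c:3]1[n:7][n:6][c:9](C)[n:4]1-c1cc(F)cc(F)c1`. As drawn, from left to right, this step is a ring closure of an N-imidoyl nitrile imine to a 4H-1,2,4-triazole.

On the left stands an open chain with an aryl ring at one end. Its reacting atoms run in a line from C3 through N7 and N6 to C9 and on to N4. C3 carries a methyl group and is triple-bonded to N7. N7 bears the formal positive charge, and its neighbour N6 bears the formal negative charge. N6 is singly bonded to C9, which carries the second methyl group and is double-bonded to N4. N4 carries the aryl group, a phenyl ring with a fluorine atom on each of its two meta positions.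

On the right stands one neutral molecule, with a new five-membered ring of three nitrogens and two carbons attached to the aryl ring. The one new bond is C3-N4, which joins the two ends of the chain. No bond is lost outright. Three bonds change their drawn order: C3-N7 drops from a triple to a double bond, N6-C9 rises to a double bond, and C9-N4 drops to a single bond. In the product N4 holds three single bonds, to C3, to C9 and to the aryl ring.

The comparison is of electronic energies in the gas phase; only the level of the energy changes: the geometries are those of B3LYP-D3(BJ)/def2-SVP; by reaction energy is meant the difference between the reactant and the product, each at its lowest located minimum. From B3LYP-D3(BJ)/def2-SVP to B3LYP-D3(BJ)/def2-TZVP this step's reaction energy goes from -49.0 kcal/mol to -47.7 kcal/mol: the reaction energy shifts by +1.3 kcal/mol. In this class, with 33 steps counted, the shift has a median of +1.2 kcal/mol, eight of ten from +1.0 kcal/mol to +2.2 kcal/mol; among those counted, this step lies inside that span. As to a further step of the class, add 1.2 kcal/mol to the value at B3LYP-D3(BJ)/def2-SVP, and the result estimates its reaction energy at B3LYP-D3(BJ)/def2-TZVP, with a margin of 1.0 kcal/mol, that span's farthest reach from its median; it is the shift's spread that the margin measures: how near either level comes to the true value is another matter. Worked on this step, -49.0 kcal/mol plus 1.2 kcal/mol makes -47.8 kcal/mol; the value computed at B3LYP-D3(BJ)/def2-TZVP is -47.7 kcal/mol, 0.1 kcal/mol away, inside the margin.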